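As drawn in `[H]/N=[C:5](/C/[C:1](N)=[C:9](/C)N)[NH2:6]>>[H]/N=[C:5]1/C[C@:1]1(N)[C:9](C)(N)[NH2:6]`, amino groups stand on C1, C5 and C9. Sorted by what happens to the bonds, this step stands with steps that start from one molecule, from two public data sets, recomputed alike, in which likewise a carbon-carbon bond forms, a carbon-nitrogen bond forms, a carbon-nitrogen bond breaks and a carbon-carbon double bond becomes a single bond. For the class it counts which bonds change and which of them share an atom, nothing else in the molecule; no member has more than 10 non-hydrogen atoms. The reactant is an open chain of five carbons with no ring. C1 and C9 are the two ends of its carbon-carbon double bond, and each bears an amino group; C9 also carries a methyl group. A methylene carbon links C1 to C5, which places these two atoms one carbon apart. C5 is an amidine carbon: it bears the amino nitrogen N6 and an imino group, whose hydrogen is drawn explicitly. Two bonds form and one breaks. C1-C5 forms, joining the alkene carbon C1 to the amidine carbon. C9-N6 forms and C5-N6 breaks, which takes N6 from C5 to C9. C1-C9 drops to a single bond. At the saddle point C1, C5, N6 and C9 form a ring of four atoms. New in the product is a three-membered carbon ring made of C1, C5 and the methylene carbon. On this ring C5 bears the imino group, while C1 bears an amino group and C9 and is drawn as a stereocentre. C9 now carries a methyl group and two amino groups, one of which is N6. The geometries come from B3LYP-D3(BJ)/def2-SVP; the barriers, electronic energies in the gas phase, count from the minimum at the reactant end of the path. Between B3LYP-D3(BJ)/def2-SVP and ωB97M-V/def2-TZVP this step's barrier moves by -1.4 kcal/mol: from 78.1 kcal/mol to 76.7 kcal/mol. In its class, 182 steps computed alike, the same change comes to -1.7 kcal/mol in the median and to between -3.8 kcal/mol and +2.4 kcal/mol in eight of ten: this step lies inside that span. The class's median move, -1.7 kcal/mol, is smaller than the allowance, so it is the allowance that counts; the barrier at ωB97M-V/def2-TZVP of a next step computed alike is estimated by its barrier at B3LYP-D3(BJ)/def2-SVP with the class's median added, give or take 4.1 kcal/mol: the sum lay that near in eight of ten or more of the steps counted. If nothing is added, this step's barrier at B3LYP-D3(BJ)/def2-SVP is 1.4 kcal/mol off the one at ωB97M-V/def2-TZVP; with the median added the sum reads 76.4 kcal/mol and misses by 0.3 kcal/mol: within the allowance. This step is one of the 182 steps counted.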